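Before any number, a careful reader asks what the drawing itself settles: `F/[CH:7]=[CH:1]/[CH:9]=[CH2:5].O=C[C:6](F)=[CH2:2]>>O=C[C@@:6]1(F)[C@@H:7](F)[CH:1]=[CH:9][CH2:5][CH2:2]1`. C7 carries a fluorine and C5, at the other end of the diene, is a methylene end. On the other partner, C6 carries both a fluorine and a formyl group, and C2 is a methylene end. Two bonds form, C5-C2 and C7-C6, and a ring of six atoms closes. C9-C1 rises to a double bond, while C5-C9, C1-C7 and C2-C6 each drop to a single bond. The saddle point treated here has the endo shape, with formyl as the reference group, and it is s-cis.

The step drawn here, read from left to right, is a Diels-Alder reaction.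

How high is the barrier to this step? And what has to be specified before a height can mean anything? Unless the sentence names something else, read every energy as electronic energy at ωB97M-V/def2-TZVP on geometries from B3LYP-D3(BJ)/def2-SVP in the gas phase and every barrier as measured from the separated molecules. On that footing, the calculation finds a barrier of 17.6 kcal/mol at ωB97M-V/def2-TZVP//B3LYP-D3(BJ)/def2-SVP in the gas phase, in electronic energy, above the separated molecules.

Does that figure stand once the molecules vibrate? Zero-point energy is the energy of vibration that every molecule holds even in its lowest vibrational state. Counted with that term, the step has a barrier of 19.4 kcal/mol at ωB97M-V/def2-TZVP//B3LYP-D3(BJ)/def2-SVP in the gas phase, in electronic energy with zero-point energy, above the separated molecules. The next kind of energy brings a barrier of 18.6 kcal/mol at ωB97M-V/def2-TZVP//B3LYP-D3(BJ)/def2-SVP in the gas phase, in enthalpy, above the separated molecules.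

What happens when free energy enters? Its harmonic form presents a barrier of 32.2 kcal/mol at ωB97M-V/def2-TZVP//B3LYP-D3(BJ)/def2-SVP in the gas phase, in free energy (harmonic, 1 atm), above the separated molecules. Does the standard state matter? The answer is a barrier of 30.3 kcal/mol at ωB97M-V/def2-TZVP//B3LYP-D3(BJ)/def2-SVP in the gas phase, in free energy (harmonic, 1 M), above the separated molecules. And the treatment of low modes? That route leads to a barrier of 32.7 kcal/mol at ωB97M-V/def2-TZVP//B3LYP-D3(BJ)/def2-SVP in the gas phase, in free energy (low modes after Grimme, 1 atm), above the separated molecules, and in the other standard state to a barrier of 30.8 kcal/mol at ωB97M-V/def2-TZVP//B3LYP-D3(BJ)/def2-SVP in the gas phase, in free energy (low modes after Grimme, 1 M), above the separated molecules.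

Now keep the geometries and change the electronic method: how far does the height depend on that choice? The barrier in electronic energy above the separated molecules in the gas phase, always with the saddle point and the minima on both sides as optimised at B3LYP-D3(BJ)/def2-SVP, comes to 9.3 kcal/mol at B3LYP-D3(BJ)/def2-SVP, 12.5 kcal/mol at M06-2X/6-31G(d), 10.6 kcal/mol at PBE0-D3(BJ)/def2-TZVP, 15.9 kcal/mol at ωB97X-D/6-311+G(d,p) and 17.6 kcal/mol at ωB97M-V/def2-TZVP. Each of the others can be held against the level that produced the geometries. Taking them one at a time, with B3LYP-D3(BJ)/def2-SVP as the reference, M06-2X/6-31G(d)//B3LYP-D3(BJ)/def2-SVP gives a barrier, counted from the separated molecules, that is 3.2 kcal/mol higher, in electronic energy in the gas phase. Likewise, with B3LYP-D3(BJ)/def2-SVP as the reference, PBE0-D3(BJ)/def2-TZVP//B3LYP-D3(BJ)/def2-SVP gives a barrier, counted from the separated molecules, that is 1.3 kcal/mol higher, in electronic energy in the gas phase. And finally, with B3LYP-D3(BJ)/def2-SVP as the reference, ωB97X-D/6-311+G(d,p)//B3LYP-D3(BJ)/def2-SVP gives a barrier, counted from the separated molecules, that is 6.6 kcal/mol higher, in electronic energy in the gas phase.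

One question remains open on the saddle point: what does a surrounding medium do to the height? Beginning with toluene, the barrier, counted from the separated molecules, moves by 0.4 kcal/mol on the way from the gas phase into a conductor-like polarizable continuum model of toluene, at B3LYP-D3(BJ)/def2-SVP, in electronic energy: the two values count as about the same. The second model of that medium adds its own figure. There, the barrier, counted from the separated molecules, falls by 1.1 kcal/mol on the way from the gas phase into the SMD (solvation model based on density) continuum model of toluene, at B3LYP-D3(BJ)/def2-SVP, in electronic energy. Acetonitrile comes next, and the barrier, counted from the separated molecules, moves by 1.0 kcal/mol on the way from the gas phase into a conductor-like polarizable continuum model of acetonitrile, at B3LYP-D3(BJ)/def2-SVP, in electronic energy: the two values count as about the same. Its second model answers in turn, and the barrier, counted from the separated molecules, falls by 1.9 kcal/mol on the way from the gas phase into the SMD (solvation model based on density) continuum model of acetonitrile, at B3LYP-D3(BJ)/def2-SVP, in electronic energy.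

Where does the step lead?

The step has a -41.9 kcal/mol reaction energy at B3LYP-D3(BJ)/def2-SVP in the gas phase, in electronic energy, between the minima at the two ends of the path.

The step shows a -45.9 kcal/mol reaction energy at ωB97M-V/def2-TZVP//B3LYP-D3(BJ)/def2-SVP in the gas phase, in electronic energy, between the minima at the two ends of the path.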